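The forecaster could see the structures, the bonds that change, the level, the medium and the question asked, and it could see no number from the calculation. You start from the same view. Here is the reaction as drawn: `CC[C:5](C)([O:2]C)[NH:8][CH3:7]>>C[O:2][CH3:7].[H]/[N:8]=[C:5](\C)CC`.

Read the left side with me. C5 carries a methyl group, an ethyl group, O2 and N8. O2 bears a methyl group of its own, and N8 bears a hydrogen and the methyl carbon C7. On the right stand an ether, with C7 now on O2, and an imine. What must happen to get there? C7-O2 forms. N8-C7 and C5-O2 break. C5-N8 rises to a double bond. The reacting atoms C5, O2, C7 and N8 form a ring of four atoms at the transition state.

So what do you make of that ring, with only these drawings to go on? The forecaster pictured a substitution at the methyl carbon C7, with O2 as nucleophile and N8 as leaving group. The forecaster expected the ring to force these two partners into a bent arrangement around C7. It reasoned that a methyl carbon would stabilize such an arrangement poorly, and it concluded that the barrier should stand well above those of ordinary substitutions. The forecaster thought that the two alkyl groups on C5 would offer some help to the developing imine carbon.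

And the distances? The forecaster expected both partial bonds to be stretched to comparable lengths. It reasoned that the forming C7-O2 bond would stay a little longer than the breaking N8-C7 bond, because the exchange would be incomplete and the ring would keep the atoms apart. The transition state should sit roughly midway, and the forecaster judged it central.

Now open the calculation. How many stages are there? The path runs in one stage. One convention comes next, for all the energies you are about to meet: unless something else is named, an energy here is an electronic energy at M06-2X/def2-TZVP on geometries from B3LYP-D3(BJ)/def2-SVP in the gas phase, and a barrier is counted from the minimum at the reactant end of the path.

How high is the climb, then? The calculation arrives at a barrier of 96.1 kcal/mol in electronic energy above the minimum at the reactant end of the path at M06-2X/def2-TZVP//B3LYP-D3(BJ)/def2-SVP in the gas phase. The blind forecast of 62.0 kcal/mol for the barrier in electronic energy above the minimum at the reactant end of the path at M06-2X/def2-TZVP//B3LYP-D3(BJ)/def2-SVP in the gas phase lies 34.1 kcal/mol under the calculated value. The step as a whole has a reaction energy in electronic energy between the minima at the two ends of the path at M06-2X/def2-TZVP//B3LYP-D3(BJ)/def2-SVP in the gas phase that comes to 13.8 kcal/mol.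

Where do the atoms stand at the top? Take the new bond. The product has C7-O2 at 1.41 Å at the product end of the path, and the optimised saddle point has C7-O2 at 1.93 Å at the transition state. The forecast of 2.05 Å for C7-O2 is 0.12 Å longer than the calculated value and counts as a hit.

Move to the nitrogen side of the ring. Here the path shows N8-C7 at 1.46 Å at the reactant end of the path and N8-C7 at 2.23 Å at the transition state. The forecast of 1.98 Å for N8-C7 is 0.25 Å shorter than the calculated value. The guess that C7-O2 would stay a little longer than N8-C7 does not hold: at the transition state N8-C7 is the longer of the two.

What about the remaining side of the ring, the carbon-oxygen bond at C5? The computed path shows C5-O2 at 1.45 Å at the reactant end of the path and C5-O2 at 1.64 Å at the transition state.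

Turn now to the electrons, where by bond order is meant the Wiberg bond order in the IAO basis, by charge the IAO charge, at B3LYP-D3(BJ)/def2-SVP. Look at the nitrogen atom, where the computed structures place -0.39 e on N8 at the reactant end of the path beside -0.58 e on N8 at the transition state. The oxygen atom in the ring has -0.42 e on O2 at the reactant end of the path and -0.35 e on O2 at the transition state. The methyl carbon that travels has -0.27 e on C7 at the reactant end of the path and -0.21 e on C7 at the transition state. The central carbon of the left side has 0.32 e on C5 at the reactant end of the path and 0.31 e on C5 at the transition state.

Now the bonds themselves. The saddle point carries a bond order of 0.46 for C7-O2 and a bond order of 1.28 for C5-N8. Of the two bonds that break, the bond order of N8-C7 at the transition state, 0.44, is smaller than that of C5-O2, 0.61.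

How far has each bond come? C7-O2 has covered 47% of the way to its product bond order at the transition state. N8-C7 has covered 57% of the way to its product bond order, and C5-O2 has covered 32% of the way to its product bond order. On average the three forming and breaking bonds stand at 45% of their change in bond order, with a synchronicity of 0.85 at the transition state. On where the saddle point sits along the path, the blind forecast that the transition state would be central holds: this is a central transition state.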